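`CC(=O)N(C)[c:4]1[n:2][n:7][cH:3][n:9][n:8]1.CO/[CH:1]=[CH:5]/C=O`

Two bonds have to be made here, C4-C5 and C3-C1, and you can read them off the labelled reaction `CC(=O)N(C)[c:4]1[n:2][n:7][cH:3][n:9][n:8]1.CO/[CH:1]=[CH:5]/C=O>>CO[C@@H:1]1[C@@H:3]2[N:7]=[N:2][C@@:4](N(C)C(C)=O)([N:8]=[N:9]2)[C@H:5]1C=O`. Nothing is drawn as broken.

The step drawn here, read from left to right, is a Diels-Alder reaction of an azine with an alkene or allene.

Take the partners in turn. The ring of `CC(=O)N(C)[c:4]1[n:2][n:7][cH:3][n:9][n:8]1` holds six atoms. Going around it, you meet C4, N2, N7, C3, N9 and N8, so C4 and C3 stand opposite each other, with two nitrogens on either side. C4 carries the nitrogen of the amide, with its methyl and acetyl groups, and C3 carries a hydrogen. In `CO/[CH:1]=[CH:5]/C=O` the double bond is C5-C1: C1 carries the methoxy group and C5 the aldehyde group.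

Now look at the right-hand side, `CO[C@@H:1]1[C@@H:3]2[N:7]=[N:2][C@@:4](N(C)C(C)=O)([N:8]=[N:9]2)[C@H:5]1C=O`. The carbon with the aldehyde group, C5, ends up on the carbon with the amide, C4, and the carbon with the methoxy group, C1, ends up on the carbon with the hydrogen, C3. C4 and C3 are now joined by three bridges of two atoms each: N2 and N7, N8 and N9, C5 and C1. You can see that C5-C1 drops to a single bond, that C4-N2, C4-N8, N7-C3 and N9-C3 each drop to a single bond, and that N2-N7 and N8-N9 each rise to a double bond.

That leaves what the drawing cannot tell you: the height of the pass and its place on the path. You need a yardstick for the numbers. What follows is electronic energy at B3LYP-D3(BJ)/def2-SVP in the gas phase, with each barrier counted from the complex of the two partners, wherever nothing else is named. By bond order is meant the Wiberg bond order in the IAO basis, by charge the IAO charge.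

Keep your eye on the pairs C4 and C5, C3 and C1 as you walk along the path. 26% into the stretch of the path in which the bonds change, the electronic energy at B3LYP-D3(BJ)/def2-SVP in the gas phase stands at 17.1 kcal/mol above the complex of the two partners; C4-C5 is 2.39 Å long (bond order 0.12), C3-C1 is 2.33 Å long (0.13).

Where does the transition state lie? The transition state lies at 60% of the stretch of the path in which the bonds change.

How high does it stand? The calculation gives a barrier that comes to 27.6 kcal/mol in electronic energy above the complex of the two partners at B3LYP-D3(BJ)/def2-SVP in the gas phase. Right beside it comes a barrier that comes to 27.6 kcal/mol in electronic energy above the complex of the two partners at ωB97M-V/def2-TZVP//B3LYP-D3(BJ)/def2-SVP in the gas phase.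

How far have C4-C5 and C3-C1 come at that point? At the transition state the two forming bonds stand, on average, at 50% of their change in bond order; under 40% counts as early and over 60% as late, so it is central; the per cent of the stretch measures something else, the place on the way. Along the path the bonds change in one stage.

Now return to the atoms C4, C5, C3 and C1. 99% into the stretch of the path in which the bonds change, the electronic energy at B3LYP-D3(BJ)/def2-SVP in the gas phase stands at 13.1 kcal/mol above the complex of the two partners; C4-C5 is 1.68 Å long (bond order 0.82), C3-C1 is 1.61 Å long (0.86). Note that the point at 99% of that stretch is not the path's end: its energy stands 3.8 kcal/mol above the minimum at the product end of the path. The step comes with a reaction energy that comes to 9.3 kcal/mol in electronic energy between the minima at the two ends of the path at B3LYP-D3(BJ)/def2-SVP in the gas phase. This step's reaction energy is better taken from ωB97M-V/def2-TZVP, which on the same geometries gives +1.4 kcal/mol.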